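Which bonds have to be made and broken in `C[C:8]#[N+:9][O-:5].COc1ccc(C[C:2]#[CH:3])cc1>>COc1ccc(C[c:2]2[c:8](C)[n:9][o:5][cH:3]2)cc1`?

The step drawn here, read from left to right, is a 1,3-dipolar cycloaddition of a nitrile oxide to an alkyne.

Two bonds have to be made, C8-C2 and O5-C3, and neither exists in the reactants. Nothing in the drawn structures is broken outright. Two triple bonds give up order instead: C8-N9 in the nitrile oxide and C2-C3 in the alkyne are each drawn triple on the left, and on the right they stand as ring bonds, no longer triple.

Now take the molecules one at a time. The nitrile oxide, `C[C:8]#[N+:9][O-:5]`, is a chain of C8, N9 and O5 with a methyl group on C8. C8 is triple-bonded to N9, N9 carries the formal positive charge, and O5, singly bonded to N9, carries the formal negative charge. C8 and O5 are the two ends of that chain, and these ends are the atoms that take new partners.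

The alkyne, `[CH:3]#[C:2]Cc1ccc(OC)cc1`, has its triple bond at the end of the molecule. C3 carries a hydrogen and C2 carries a methylene group. That methylene group links to a benzene ring, and a methoxy group stands on the ring carbon opposite it.

The pairing as drawn joins C8 to C2, the carbon with the methylene group, and O5 to C3, the carbon with the hydrogen. At the saddle point the reacting atoms C8, N9, O5, C3 and C2 form a ring of five atoms.

What is new in the product, `COc1ccc(C[c:2]2[cH:3][o:5][n:9][c:8]2C)cc1`, is a five-membered ring closed by C8-C2 and O5-C3. On it C8 bears the methyl group, C2 the methylene group, C3 its hydrogen, and the formal charges on N9 and O5 are gone.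

Both barriers count from the separated molecules, at B3LYP-D3(BJ)/def2-SVP in the gas phase, with geometries and harmonic frequencies of that level; in this class two molecules meet at the saddle point.

Added here is the change in zero-point energy, the energy that a molecule's vibrations keep even at absolute zero.

In electronic energy 10.5 kcal/mol, with zero-point energy 11.5 kcal/mol: this reaction's correction comes to +1.0 kcal/mol.

118 reactions of the class are counted: their median correction is +0.6 kcal/mol, and four of five run from +0.3 kcal/mol to +1.0 kcal/mol.

For a further reaction of the class: its electronic barrier plus 0.6 kcal/mol, margin 0.4 kcal/mol: enough in at least four of five counted reactions.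

Here: 10.5 kcal/mol plus 0.6 kcal/mol makes 11.1 kcal/mol, against 11.5 kcal/mol computed: 0.4 kcal/mol apart, inside the margin.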